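One group other than hydrogen sits on the reacting carbons of `Br[C:4]1=[CH:6][CH2:3][CH2:1]1>>Br[C:4]([CH:6]=[CH2:3])=[CH2:1]`: a bromine atom on C4. As drawn, from left to right, this step is an electrocyclic ring opening of a cyclobutene. The reactant is a four-membered carbon ring with one double bond, the bond between C4 and C6. C4 bears the bromine and is joined to C6 by that double bond and to C1 by a single bond. C6, the other alkene carbon, bears one hydrogen and is joined by a single bond to C3. C3 and C1 are methylene groups, each with two hydrogens, and the single bond between them completes the ring. The bromine therefore stands on the ring atom bonded directly to C1, one end of the bond C3-C1, while C3, the other end, has C6 as its neighbour in the ring. The reacting atoms are these four carbons, the whole ring. Four bonds change, and all of them are bonds between ring carbons. C3-C1 breaks, and with it the ring opens. C3-C6 rises to a double bond. C4-C1 rises to a double bond. C6-C4 drops to a single bond. The bromine stays on C4 and every hydrogen stays on its carbon, so the product holds the same atoms as the reactant, in a new bonding arrangement. What is new in the product is an open chain of four carbons with two double bonds: C1 and C3 are now methylene ends, and C4 and C6 are its inner atoms, C4 with the bromine and C6 with its hydrogen. B3LYP-D3(BJ)/def2-SVP for energies, geometries and harmonic frequencies alike, an ideal gas at 298.15 K and 1 atm; in this class one molecule passes through the saddle point, and barriers count from the reactant at its lowest located minimum. A Gibbs free energy of activation adds to the electronic barrier the changes in zero-point energy, thermal enthalpy and, times minus the temperature, entropy. A correction of -1.9 kcal/mol leads from 35.5 kcal/mol in electronic energy to 33.6 kcal/mol in free energy. 208 reactions of the class are counted: their median correction is -1.8 kcal/mol, and four of five run from -2.5 kcal/mol to -1.3 kcal/mol; here it lies inside that range. What to try on a further reaction of the class: take off 1.8 kcal/mol, allow a margin of 0.7 kcal/mol; at least four cases in five stayed inside that. Here: 35.5 kcal/mol less 1.8 kcal/mol leaves 33.7 kcal/mol, against 33.6 kcal/mol computed: 0.1 kcal/mol apart, inside the margin.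

How often such an estimate holds was counted on some computed cases of the class; for further cases it may hold less often.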